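The forecaster thought of a six-atom ring of hydrogen shuffling as soon as it saw the structures. I want to retell that reasoning, then set the calculation beside it.

I read the drawing myself before going on. The reactant is `CC(N)(C[NH:9][CH3:1])[CH2:4]N`. The products are `CC(N)(C[N:9]=[CH2:1])[CH2:4]N` and `[H][H]`. C1-H1 breaks. C4-H4 breaks. N9-H9 breaks. H4-H1 forms. C4-H9 forms. In the drawn structures C1-N9 rises to a double bond. The six reacting atoms are C1, H1, H4, C4, H9 and N9, and they close a ring at the saddle point.

Now the forecast. The forecaster reasoned that three bonds to hydrogen would have to give at once. It mistakenly thought that only the new dihydrogen bond and the new carbon-nitrogen double bond would pay anything back, though the new C4-H9 bond does too. The forecaster argued that the partial bonds in such a ring should be weak, and that charge separation should find poor support in the gas phase. It reasoned that the amino group on C4 and the lone pair on N9 might help, but that this help would count for little against three ruptures. The forecaster pictured the quaternary carbon as a rigid link that would keep the ring from an ideal shape. From all this it expected a very costly climb. The forecaster judged the step to be energy-consuming, so it expected a late transition state. In such a late picture C1-H1 should be well stretched, and H4-H1 should be close to its final length.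

I commit to that as the expectation and turn to the saddle point. The geometry comes next, bond by bond. The calculation gives lengths of 0.87 Å for H4-H1 and 1.70 Å for C4-H9 and 1.90 Å for C4-H4 and 1.09 Å for N9-H9 and 1.81 Å for C1-H1 at the transition state.

Lengths alone do not tell me each bond's share of its change. For that I need bond orders, and bond orders are Wiberg bond orders in the IAO basis and charges are IAO charges, at B3LYP-D3(BJ)/def2-SVP on the data set's geometries. On the hydrogens that leave carbon: C4-H4 has made 76% of its change in bond order at the transition state, and C1-H1 has made 73% of its change in bond order. On the dihydrogen bond: H4-H1 has made 67% of its change in bond order. On the hydrogen handed from N9 to C4: N9-H9 has made 23% of its change in bond order, and C4-H9 has made 20% of its change in bond order. I set the two groups side by side: C1-H1 is further along than N9-H9 at the transition state. For the ring as a whole, on average the several forming and breaking bonds stand at 52% of their change in bond order at the transition state. The calculation also gives a synchronicity of 0.70 at the transition state. For the carbon-nitrogen bond it gives C1-N9 with a bond order of 1.35 at the transition state.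

Now I need energies, and a convention for them: what follows is electronic energy at B3LYP-D3/TZVP in the gas phase wherever nothing else is named, with each barrier counted from the reactant as the data set optimised it on its own. The saddle point and the energies, at B3LYP-D3/TZVP, come from the RGD1 data set, which assigned the saddle point to this reaction with a trained classifier and reports no path followed from it at a DFT level; ours, on the data set's geometries, are the bond orders and charges, at B3LYP-D3(BJ)/def2-SVP. The calculation gives a barrier of 97.3 kcal/mol in electronic energy at B3LYP-D3/TZVP in the gas phase (above the reactant as the data set optimised it on its own). Between the two sides it gives a reaction energy in electronic energy at B3LYP-D3/TZVP in the gas phase (between the molecules of the two sides, each as the data set optimised it on its own) that comes to 29.2 kcal/mol. For the back reaction it gives a reverse barrier in electronic energy at B3LYP-D3/TZVP in the gas phase (above the separate products, each as the data set optimised it on its own) that comes to 68.1 kcal/mol.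

The verdicts, item by item. On the barrier: the blind forecast of 92.0 kcal/mol for the barrier in electronic energy at B3LYP-D3/TZVP in the gas phase (above the reactant as the data set optimised it on its own) came out 5.3 kcal/mol too low. On the position of the transition state: the blind forecast that the transition state would be late does not hold: the transition state is central. On the dihydrogen distance: the blind forecast of 0.98 Å for H4-H1 at the transition state came out 0.11 Å too long, which counts as a hit. On the methyl carbon-hydrogen distance: the forecast of 1.55 Å for C1-H1 came out 0.26 Å too short.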